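`CS/[CH:8]=[CH:4]/[CH:7]=[CH2:5].Clc1ccccc1[CH:2]=[O:1]`

A methylthio group sits on C8, one end of the diene chain, and the other end, C5, is a bare methylene carbon. The aldehyde carbon C2 bears a benzene ring with a chlorine on the ring carbon next to the point of attachment, and O1 is double-bonded to C2. The reaction as drawn is `CS/[CH:8]=[CH:4]/[CH:7]=[CH2:5].Clc1ccccc1[CH:2]=[O:1]>>CS[C@@H:8]1[CH:4]=[CH:7][CH2:5][C@H:2](c2ccccc2Cl)[O:1]1`.

Which bonds change? Two bonds form, C5-C2 and C8-O1. C2-O1 drops to a single bond, C5-C7 and C4-C8 each drop to a single bond, and C7-C4 rises to a double bond. The ring that closes in the product has six atoms.

The step drawn here, read from left to right, is a hetero-Diels-Alder reaction of a diene with a heterodienophile.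

What should the structures lead one to think? The forecaster reasoned that a carbonyl partner should demand a higher barrier than an activated alkene because of its strong carbon-oxygen pi bond. It expected the methylthio group to lower the barrier relative to a bare diene. It also expected the chlorine-bearing ring to make the carbonyl carbon slightly more electrophilic. The forecaster reasoned that trading two pi bonds for two new single bonds in a ring should release energy. It expected the lost carbon-oxygen pi bond and the lost conjugation to hold that release back.

How high is the barrier, then? Here the level is ωB97M-V/def2-TZVP//B3LYP-D3(BJ)/def2-SVP in the gas phase, energies are told in electronic energy and a barrier is measured from the separated molecules, save where something else is named. The endo transition state, with its ring of six reacting atoms, has a barrier that comes to 17.4 kcal/mol above the separated molecules, in electronic energy at ωB97M-V/def2-TZVP//B3LYP-D3(BJ)/def2-SVP in the gas phase. The blind forecast of 22.0 kcal/mol for the barrier in electronic energy above the separated molecules at ωB97M-V/def2-TZVP//B3LYP-D3(BJ)/def2-SVP in the gas phase proved 4.6 kcal/mol too high.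

What stands beside that figure in other kinds of energy? Zero-point energy comes first, with a barrier that comes to 19.5 kcal/mol above the separated molecules, in electronic energy with zero-point energy at ωB97M-V/def2-TZVP//B3LYP-D3(BJ)/def2-SVP in the gas phase. Enthalpy then gives a barrier that comes to 18.5 kcal/mol above the separated molecules, in enthalpy at ωB97M-V/def2-TZVP//B3LYP-D3(BJ)/def2-SVP in the gas phase. Free energy comes next, with a barrier that comes to 33.9 kcal/mol above the separated molecules, in free energy (harmonic, 1 atm) at ωB97M-V/def2-TZVP//B3LYP-D3(BJ)/def2-SVP in the gas phase. The treatment of the low modes changes that to a barrier that comes to 34.5 kcal/mol above the separated molecules, in free energy (low modes after Grimme, 1 atm) at ωB97M-V/def2-TZVP//B3LYP-D3(BJ)/def2-SVP in the gas phase.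

The standard state of a free energy for dissolved molecules is the reference concentration at which they are counted, by convention unit molarity. The harmonic treatment at the molar state has a barrier that comes to 32.0 kcal/mol above the separated molecules, in free energy (harmonic, 1 M) at ωB97M-V/def2-TZVP//B3LYP-D3(BJ)/def2-SVP in the gas phase. The low-mode treatment at the molar state has a barrier that comes to 32.6 kcal/mol above the separated molecules, in free energy (low modes after Grimme, 1 M) at ωB97M-V/def2-TZVP//B3LYP-D3(BJ)/def2-SVP in the gas phase.

From where is the climb counted? So far the count has started from the separated molecules. The two partners also form a complex. The saddle point then has a barrier that comes to 22.4 kcal/mol above the complex of the two partners, in electronic energy at ωB97M-V/def2-TZVP//B3LYP-D3(BJ)/def2-SVP in the gas phase. The free-energy counterpart is a barrier that comes to 25.3 kcal/mol above the complex of the two partners, in free energy (low modes after Grimme, 1 M) at ωB97M-V/def2-TZVP//B3LYP-D3(BJ)/def2-SVP in the gas phase. Counted from the complex of the two partners the barrier in electronic energy at B3LYP-D3(BJ)/def2-SVP in the gas phase is 7.8 kcal/mol higher than counted from the separated molecules. The depth of the complex is no sharp number here: in a double-zeta basis close partners borrow each other's basis functions, and that lowers both the complex and the transition state by a few kcal/mol against the separated molecules.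

Where does the step lead? The path has a reaction energy that comes to -17.3 kcal/mol between the minima at the two ends of the path, in electronic energy at ωB97M-V/def2-TZVP//B3LYP-D3(BJ)/def2-SVP in the gas phase. The geometry level reports a reaction energy that comes to -13.4 kcal/mol between the minima at the two ends of the path, in electronic energy at B3LYP-D3(BJ)/def2-SVP in the gas phase. The two sides have a reaction energy that comes to -26.9 kcal/mol between the separate, relaxed molecules of the two sides, in electronic energy at ωB97M-V/def2-TZVP//B3LYP-D3(BJ)/def2-SVP in the gas phase. The blind forecast of -17.0 kcal/mol for the reaction energy in electronic energy between the separate, relaxed molecules of the two sides at ωB97M-V/def2-TZVP//B3LYP-D3(BJ)/def2-SVP in the gas phase proved 9.9 kcal/mol too high.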